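`CC(=O)[C@@H:4]1[CH2:8][C:3](c2ccccc2)=[N:5]1>>CC(=O)/[CH:4]=[N:5]\[C:3](c1ccccc1)=[CH2:8]`

`F[C@@H:4]1[CH2:8][C:3](c2ccccc2)=[N:5]1>>F/[CH:4]=[N:5]\[C:3](c1ccccc1)=[CH2:8]`

Each of the two reactions drawn here, read from left to right, is a four-electron ring opening of a 1-azetine.

The single change between the two structures is the group on C4: the acetyl member carries an acetyl group there, a ketone carbonyl with a methyl group on it, and the fluoro member carries a fluorine atom. The rest of the drawing is common to both. Each starting molecule is a small four-membered ring holding one nitrogen and three carbons, with a carbon-nitrogen double bond inside the ring. Going round it by label, C3 bears a phenyl ring and is double-bonded to N5, N5 is joined to C4, C4 holds a hydrogen and the varied group, and C8, a methylene carbon, closes the ring back to C3.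

In both reactions one bond breaks, C8-C4, and the ring opens there. C8-C3 rises to a double bond, N5-C4 rises to a double bond, and C3-N5 drops to a single bond. The varied group stands directly on a reacting atom: C4 gives up its bond to C8 and ends doubly bonded to N5. Each product is an open chain running C8, C3, N5, C4, with a terminal methylene at C8, the phenyl ring still on C3, and the acetyl group or the fluorine still on C4.

Each structure is optimised at B3LYP-D3(BJ)/def2-SVP, and the harmonic frequencies are computed on it at the same level; a gap is called only where it is larger than 1.0 kcal/mol; the two barriers have one kind of zero: the reactant at its lowest located minimum; all barriers here come from one level, B3LYP-D3(BJ)/def2-SVP, in the gas phase; the free energies are for 298.15 K, each molecule taken as an ideal gas at 1 atm.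

For the acetyl member the barrier in electronic energy is 33.1 kcal/mol, for the fluoro member it is 41.0 kcal/mol: the acetyl member has the lower one, by 7.9 kcal/mol.

In free energy, the acetyl member has a barrier of 31.7 kcal/mol and the fluoro member one of 39.1 kcal/mol; the acetyl member's is the lower by 7.4 kcal/mol.

The barriers move by -1.4 kcal/mol for the acetyl member and by -1.9 kcal/mol for the fluoro member between electronic energy and free energy; the gap, the fluoro member's barrier less the acetyl member's, goes from +7.9 kcal/mol to +7.4 kcal/mol: a move of 0.5 kcal/mol.

For the 399 pairs counted in this class, which 336 reactions make up, 1.6 kcal/mol is the median size of a barrier's move and 0.3 kcal/mol that of a gap's; eight of ten gaps move by 0.7 kcal/mol or less; 266 of the pairs have a gap that is called in electronic energy: in free energy the order is kept in 251 of these, turned round in none and too close to call in 15; the count holds this pair too.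

Where a further pair of the class comes in, the gap in free energy is usually found within 0.7 kcal/mol of the gap in electronic energy; a single barrier is another matter: its median move, 1.6 kcal/mol, is at least twice the gap's, 0.3 kcal/mol; the 0.7 kcal/mol comes from the spread of the gaps' moves and holds nothing of the error of the harmonic treatment.

This pair's own move of the gap, 0.5 kcal/mol, lies within the 0.7 kcal/mol of eight in ten; and the order stands: the lower barrier is the acetyl member's in electronic energy and in free energy.

How often such an estimate holds was counted on some computed cases of the class; for further cases it may hold less often.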